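Look at which groups sit on the reacting atoms in `C[N:3]([NH:4]N)[CH2:1][CH:6]=O>>C[N:3]=[CH2:1].N[NH:4][CH:6]=O`. You have one open-chain molecule holding a chain of three nitrogens, and no atom bears a formal charge. N3 stands at one end of that chain and bears a methyl group; N4 stands in the middle and bears one hydrogen, with an amino group beyond it. C1 is a methylene carbon that links N3 to C6, and C6 is the carbon of an aldehyde group. A class here gathers steps in which the same bonds change; in this step a carbon-nitrogen bond forms, a carbon-carbon bond breaks, a nitrogen-nitrogen bond breaks and a carbon-nitrogen single bond becomes a double bond; its fellow members are steps that start from one molecule, from a public data set, recomputed here. For the class it counts which bonds change and which of them share an atom, nothing else in the molecule; no member has more than 9 non-hydrogen atoms. Which atoms change partners? In the reactant, N4 is bonded to N3 and C6 is bonded to C1. The N4-C6 bond forms, C1-C6 breaks, N3-N4 breaks, and C1-N3 rises to a double bond. At the saddle point, N3, N4, C6 and C1 form a ring of four atoms. What do you get on the right? Two molecules from one. One is an imine, in which N3 bears the methyl group and a double bond to C1, and C1 bears two hydrogens. The other is formohydrazide, in which C6 is the carbon of a formyl group on N4, and N4 also bears a hydrogen and the amino group. The two barriers told here count from the minimum at the reactant end of the path; in this class one molecule passes through the saddle point; all at B3LYP-D3(BJ)/def2-SVP, geometries and harmonic frequencies too, as an ideal gas at 298.15 K and 1 atm. A Gibbs free energy of activation adds to the electronic barrier the changes in zero-point energy, thermal enthalpy and, times minus the temperature, entropy. For this step the calculation gives 50.1 kcal/mol in electronic energy and 50.3 kcal/mol in free energy: its correction is +0.2 kcal/mol. 55 steps of the class are counted: their median correction is -2.7 kcal/mol, and four of five run from -4.3 kcal/mol to -1.0 kcal/mol; this step's correction lies over that range. An estimate for a further step of the class: its electronic barrier with 2.7 kcal/mol taken off, give or take 1.7 kcal/mol; at least four counted steps in five bear that out. Tried on this step: 50.1 kcal/mol with 2.7 kcal/mol taken off comes to 47.4 kcal/mol; the calculation gives 50.3 kcal/mol: 2.9 kcal/mol off, outside the margin.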